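Let us start with what the drawing tells us. The reactant `FC(F)(F)O[C@@H:9]1C[CH:6]=[CH:5][CH:8]=[CH:4]1` is a six-membered carbon ring. C9 is a saturated carbon that carries the trifluoromethoxy group and the hydrogen H9. On one side of C9 sits C4, on the other an unlabelled methylene carbon that leads on to C6. Around the ring, C4, C8, C5 and C6 make up a conjugated diene. In the product `FC(F)(F)O[C:9]1=[CH:4][CH:8]=[CH:5][CH2:6]C1` the hydrogen has moved. H9-C9 breaks and H9-C6 forms. C9-C4 rises to a double bond, C4-C8 drops to a single bond, C8-C5 rises to a double bond, and C5-C6 drops to a single bond. C9 then is a vinylic carbon that still bears the oxygen, and C6 is a methylene carbon.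

What would one say with only these structures in hand? The forecaster pictured a single motion with no intermediate, in which the hydrogen would bridge two carbons kept apart by the ring. It reasoned that the ring would have to fold to bring the two ends near each other, so the shift should be intrinsically slow. The forecaster thought that the trifluoromethoxy group would polarize the breaking bond to hydrogen and should take something off the barrier. For the energy balance, the forecaster reasoned that an oxygen on a vinylic carbon should bring an enol-ether-like stabilization, and it thought that the trifluoromethyl group would drain part of that donation. With the diene conjugated on both sides, it expected a step that releases some energy.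

Now we need a convention for our energies: unless something else is named, an energy here is an electronic energy at ωB97M-V/def2-TZVP on geometries from B3LYP-D3(BJ)/def2-SVP in the gas phase, and a barrier is counted from the reactant at its lowest located minimum. For the climb to the saddle point the calculation gives a barrier of 45.5 kcal/mol in electronic energy above the reactant at its lowest located minimum at ωB97M-V/def2-TZVP//B3LYP-D3(BJ)/def2-SVP in the gas phase. On the height of that climb, the blind forecast of 38.0 kcal/mol for the barrier in electronic energy above the reactant at its lowest located minimum at ωB97M-V/def2-TZVP//B3LYP-D3(BJ)/def2-SVP in the gas phase was 7.5 kcal/mol too low. The two isomers are separated by a -0.1 kcal/mol reaction energy in electronic energy between the separate, relaxed molecules of the two sides at ωB97M-V/def2-TZVP//B3LYP-D3(BJ)/def2-SVP in the gas phase. The blind forecast of -4.0 kcal/mol for the reaction energy in electronic energy between the separate, relaxed molecules of the two sides at ωB97M-V/def2-TZVP//B3LYP-D3(BJ)/def2-SVP in the gas phase was 3.9 kcal/mol too low.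

From where do we count? There is another starting point on the board, and counting from it we get a barrier of 43.1 kcal/mol in electronic energy above the minimum at the reactant end of the path at ωB97M-V/def2-TZVP//B3LYP-D3(BJ)/def2-SVP in the gas phase.

Next we keep the geometries and change the level: on the geometries optimised at B3LYP-D3(BJ)/def2-SVP, the saddle point's and those of the minima on both sides, the barrier in electronic energy above the reactant at its lowest located minimum in the gas phase comes to 43.4 kcal/mol at B3LYP-D3(BJ)/def2-SVP, 41.2 kcal/mol at PBE0-D3(BJ)/def2-SVP, 44.7 kcal/mol at ωB97X-D/def2-SVP, 45.7 kcal/mol at ωB97X-D/def2-TZVP and 45.5 kcal/mol at ωB97M-V/def2-TZVP. Against the level of the geometries, going from B3LYP-D3(BJ)/def2-SVP to PBE0-D3(BJ)/def2-SVP//B3LYP-D3(BJ)/def2-SVP, in electronic energy in the gas phase, lowers the barrier, counted from the reactant at its lowest located minimum, by 2.2 kcal/mol. With another functional, going from B3LYP-D3(BJ)/def2-SVP to ωB97X-D/def2-SVP//B3LYP-D3(BJ)/def2-SVP, in electronic energy in the gas phase, raises the barrier, counted from the reactant at its lowest located minimum, by 1.3 kcal/mol, and going from B3LYP-D3(BJ)/def2-SVP to ωB97X-D/def2-TZVP//B3LYP-D3(BJ)/def2-SVP, in electronic energy in the gas phase, raises the barrier, counted from the reactant at its lowest located minimum, by 2.3 kcal/mol.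

What remains is the medium. In the one continuum, going from the gas phase to a conductor-like polarizable continuum model of toluene at B3LYP-D3(BJ)/def2-SVP, in electronic energy, moves the barrier, counted from the reactant at its lowest located minimum, by 0.2 kcal/mol, which counts as about the same. In the other, going from the gas phase to a conductor-like polarizable continuum model of acetonitrile at B3LYP-D3(BJ)/def2-SVP, in electronic energy, moves the barrier, counted from the reactant at its lowest located minimum, by 0.4 kcal/mol, which counts as about the same.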